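First look, with only the drawing in hand: `C1=C[CH2:1][CH2:9][CH2:2]OC1>>C(=C/[CH3:1])/CO[CH:2]=[CH2:9]`. The forecaster thought of a ring fragmentation, with the C9-C1 bond breaking while two hydrogens shifted in the same direction along the chain. The ring holds seven atoms, six carbons and one oxygen, with one carbon-carbon double bond. C1 is a methylene next to that double bond, C9 is the next ring carbon, and C2 is the ring carbon on oxygen. In the product the ring is gone: C1 has become the methyl end of an open chain, and C2 and C9 make a vinyl group on the oxygen. The C9-C1 bond breaks, H9 leaves C9 for C1, H2 leaves C2 for C9, and C9-C2 rises to a double bond.

The forecaster reasoned that the price of this step would lie in the mechanism. It reasoned that two hydrogens had to pass through bridged positions while the ring bond stretched toward rupture. The forecaster judged that neither the allylic position at C1 nor the oxygen could make a double hydrogen shift cheap. The forecaster concluded that this double passage would set the height of the barrier. The forecaster pictured H9 at the top sitting between C9 and C1, still closer to C9. H2 was expected to be somewhat further along its way from C2 to C9. The forecaster assumed that the breaking and forming bonds would all be developed to a like degree, and that the transition state would lie near the middle of the path.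

Now the calculation. Before any energy, the ground rules: barriers are counted from the minimum at the reactant end of the path; unless something else is named they are given in electronic energy, in the gas phase, at ωB97M-V/def2-TZVP//B3LYP-D3(BJ)/def2-SVP. How high is this step? The two end structures are separated by a 15.5 kcal/mol reaction energy in electronic energy between the minima at the two ends of the path at ωB97M-V/def2-TZVP//B3LYP-D3(BJ)/def2-SVP in the gas phase. The climb between them comes out as a barrier of 97.3 kcal/mol in electronic energy above the minimum at the reactant end of the path at ωB97M-V/def2-TZVP//B3LYP-D3(BJ)/def2-SVP in the gas phase. The blind forecast of 78.0 kcal/mol for the barrier in electronic energy above the minimum at the reactant end of the path at ωB97M-V/def2-TZVP//B3LYP-D3(BJ)/def2-SVP in the gas phase came out 19.3 kcal/mol too low.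

H9 comes next: the computed path runs from C9-H9 measuring 1.10 Å at the reactant end of the path to C9-H9 measuring 1.66 Å at the transition state. The forecast of 1.40 Å for C9-H9 came out 0.26 Å too short. H2 ends up on C9, with C9-H2 measuring 1.09 Å at the product end of the path. The saddle point itself has C9-H2 measuring 1.87 Å at the transition state. The forecast of 1.35 Å for C9-H2 came out 0.52 Å too short. The other bonds at the saddle point are C1-H9 measuring 1.14 Å, C2-H2 measuring 1.14 Å and C9-C1 measuring 2.58 Å.

One definition is needed for the next question: by bond order is meant the Wiberg bond order in the IAO basis, by charge the IAO charge, at B3LYP-D3(BJ)/def2-SVP. How far has each bond come? On the H9 side, C9-H9 has made 82% of its change in bond order at the transition state, and C1-H9 has made 82% of its change in bond order. On the H2 side, C9-H2 has made 10% of its change in bond order, and C2-H2 has made 13% of its change in bond order. H2 thus lags behind H9, so the guess that it would be further along does not hold. C2-H2 and C9-H2 are about equally far along at the transition state. For the ring bond, C9-C1 has made 84% of its change in bond order at the transition state. The carbon pair that ends up doubly bonded carries a bond order of 1.21 for C9-C2. On average the several forming and breaking bonds stand at 54% of their change in bond order, alongside a synchronicity of 0.60 at the transition state. These bonds are less evenly developed than the forecaster assumed. The blind forecast that the transition state would be central holds: this is a central transition state.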